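The exam question: trace the step below from its reactant end onward, name the bonds that change, and state where the transition state lies and how high the barrier stands.

The reaction as drawn is `[CH:7]#[N+:4][S-:8].CO[C:3]1=[CH:9]CCCC1=O>>CO[C@:3]12C(=O)CCC[C@H:9]1[S:8][N:4]=[CH:7]2`. The step drawn here, read from left to right, is a 1,3-dipolar cycloaddition of a nitrile sulfide to an alkene.

At the reactant end there are two molecules. One of them, `[CH:7]#[N+:4][S-:8]`, is a chain of three heavy atoms: C7, which carries one hydrogen, is joined by a triple bond to N4, and N4 is joined to S8; N4 bears a formal plus charge and S8 a formal minus charge. The other, `CO[C:3]1=[CH:9]CCCC1=O`, is a six-membered ring with a ketone group and a methoxy group. Its double bond links C3 and C9: C3 bears the methoxy group and stands next to the ketone carbon, while C9 carries one hydrogen.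

Two bonds form, and both join the partners: C7-C3 and S8-C9. C3-C9 drops to a single bond, and C7-N4 drops to a double bond. In the product, `CO[C@@:3]12[CH:7]=[N:4][S:8][C@@H:9]1CCCC2=O`, a new five-membered ring is fused to the six-membered one. That ring runs through C3, C7, N4, S8 and C9 in turn, and C3 and C9 each carry four single bonds.

Following these atoms along the path calls for energies and bond orders. Energies are given in electronic energy at B3LYP-D3(BJ)/def2-SVP in the gas phase, unless something else is named, and a barrier is counted from the complex of the two partners. By bond order is meant the Wiberg bond order in the IAO basis, by charge the IAO charge.

Where does the transition state lie? The transition state comes at 39% of the stretch of the path in which the bonds change. What kind of transition state is this? Judged by how far the bond changes have come, the transition state is early. The atoms to look at there are C7 and C3 on one side, S8 and C9 on the other: 39% into the stretch of the path in which the bonds change, the electronic energy at B3LYP-D3(BJ)/def2-SVP in the gas phase stands at 12.9 kcal/mol above the complex of the two partners; C7-C3 is 2.32 Å long (bond order 0.25), S8-C9 is 2.60 Å long (0.32).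

How high is the barrier? The calculation gives a barrier in electronic energy above the complex of the two partners at B3LYP-D3(BJ)/def2-SVP in the gas phase that comes to 12.9 kcal/mol. Beside it stands a barrier in electronic energy above the complex of the two partners at ωB97M-V/def2-TZVP//B3LYP-D3(BJ)/def2-SVP in the gas phase that comes to 15.8 kcal/mol. The path has a single stage.

What lengths do C7-C3 and S8-C9 reach towards the close of the stretch? 98% into the stretch of the path in which the bonds change, the electronic energy at B3LYP-D3(BJ)/def2-SVP in the gas phase stands at 19.7 kcal/mol below the complex of the two partners; C7-C3 is 1.57 Å long (bond order 0.91), S8-C9 is 2.08 Å long (0.87). At 98% of that stretch the path is not yet at its end: the energy there lies 8.4 kcal/mol above the minimum at the product end of the path. For the step the calculation finds a reaction energy of -28.1 kcal/mol in electronic energy between the minima at the two ends of the path at B3LYP-D3(BJ)/def2-SVP in the gas phase. B3LYP-D3(BJ)/def2-SVP puts this step's reaction energy too high: on the same geometries ωB97M-V/def2-TZVP gives -38.6 kcal/mol.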